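The forecaster looked at `O=S(=O)(Nc1ccc(OC)cc1)/[CH:5]=[CH:1]/c1cc(OC)c(OC)c(OC)c1.[cH:7]1[cH:8][cH:3]o[cH:4]1>>c1(c(OC)c(OC)cc([C@@H:1]2[C@H:4]3O[C@H:3]([CH:8]=[CH:7]3)[C@H:5]2S(Nc2ccc(OC)cc2)(=O)=O)c1)OC` and reasoned that the furan would have to give up the stabilisation of its ring. The forecaster was shown the structures, the changing bonds, the method and what was asked, but no number. As drawn, the step is a Diels-Alder reaction.

What can be read off the drawing before anything else is asked? On the substrate, C5 carries the sulfonamide sulfur and C1 carries the trimethoxyphenyl ring. In the furan, C3 and C4 are the two carbons next to the oxygen. In the product C1 is bonded to C4 and C5 is bonded to C3, and the oxygen bridges C3 and C4. C5-C1, C4-C7 and C8-C3 each drop to a single bond, and C7-C8 becomes a double bond.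

How high should the climb be? The forecaster judged the alkene to be only moderately activated. It reasoned that a sulfonamide group would withdraw electrons less strongly than a carbonyl or a cyano group. The forecaster expected the trimethoxyphenyl ring to raise the acceptor orbital of the alkene by donation. It thought that twisting this ring as C1 pyramidalised would cost conjugation. The forecaster concluded that all of this would push the barrier up.

And how should the two new bonds compare at the transition state? The forecaster reasoned that the sulfonyl group would pull electron density away from C5 and make C1 the electrophilic carbon. It argued that the donor ring would reinforce this polarisation by stabilising positive character at C1. The furan carbon C4 should therefore bond to C1 ahead of the other terminus. C5 was thought to keep carbanion-like character and to be slower in bonding to C3. The forecaster inferred that C1-C4 would be the shorter of the two and C5-C3 the longer.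

What has to be known to test any of this? Numbers are needed, and their origin has to be clear. The source of both geometries and energies is the neural network potential OrbMol v2. The potential imitates ωB97M-V with def2-TZVPD. A small network taught on like steps at the potential's target DFT level corrected both geometries and energies. Values are gas-phase electronic energy, counted from the two partners' complex.

The height comes before everything else, and the calculation returns a barrier of 22.4 kcal/mol. The blind forecast of 27.0 kcal/mol for the barrier was 4.6 kcal/mol too high. And what separates the two sides of the step? Here the answer is a reaction energy of -9.3 kcal/mol between the two end minima. The start is one located arrangement of the partners, in one conformer, which need not be the lowest.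

Next comes the state of the bonds at the transition state, and a measure has to be agreed on for that. Charges and Wiberg bond orders were taken from GFN2-xTB. Between the two molecules the computation shows C1-C4 with a bond order of 0.34 at the saddle point and C5-C3 with a bond order of 0.36. Within the substrate there is C5-C1 with a bond order of 1.44. The furan ring has C4-C7 with a bond order of 1.31, C7-C8 with a bond order of 1.55 and C8-C3 with a bond order of 1.30.

That leaves the distances, and a yardstick is needed for them. The computed structures offer a C1-C4 distance of 1.57 Å at the product end of the path and a C5-C3 distance of 1.56 Å at the path's product end. And at the top of the barrier? The computed structure shows C1-C4 of length 2.12 Å at the transition state. The forecast of 2.08 Å for C1-C4 was 0.04 Å too short. What of the other new bond? Its atoms stand at a C5-C3 distance of 2.13 Å at the saddle point. The forecast of 2.34 Å for C5-C3 came out 0.21 Å too long. The sulfonyl group on the alkene lies away from the diene (exo), and the other approach is not told here.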